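The bonds to be made and broken can be read off `C[CH2:3][OH:5].FC(F)(F)[C:4](c1ccco1)=[O:6]>>C[CH:3]=[O:5].FC(F)(F)[C@H:4](c1ccco1)[OH:6]`: H3-C4 forms, H5-O6 forms, H3-C3 breaks and O5-H5 breaks. In the same step C3-O5 rises to a double bond and C4-O6 drops to a single bond. C4 carries the trifluoromethyl group and the furan ring, while C3 carries a methyl group. As drawn, from left to right, this step is an uncatalysed transfer of two hydrogens from an alcohol to a carbonyl group. The saddle point and the minima on both sides were optimised at B3LYP-D3(BJ)/def2-SVP; each further level discussed below is a single point on those geometries. How high is the barrier at the level that located these structures, what do the other levels give for the same saddle point, and how far does each differ from the geometry's own level? What balance do the two sides strike? The discussion covers this one saddle point and offers no ranking of levels.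

The setting, unless another is named: electronic energy, B3LYP-D3(BJ)/def2-SVP, the gas phase, with a barrier measured from the separated molecules. The starting figure for the step is an 18.2 kcal/mol barrier at B3LYP-D3(BJ)/def2-SVP in the gas phase, in electronic energy, above the separated molecules. Turning to the single points, the calculation yields a 27.7 kcal/mol barrier at B3LYP/6-31G(d)//B3LYP-D3(BJ)/def2-SVP in the gas phase, in electronic energy, above the separated molecules. Keeping that functional and changing the basis set gives a 24.1 kcal/mol barrier at B3LYP/def2-SVP//B3LYP-D3(BJ)/def2-SVP in the gas phase, in electronic energy, above the separated molecules. Another functional yields a 24.0 kcal/mol barrier at M06-2X/6-31G(d)//B3LYP-D3(BJ)/def2-SVP in the gas phase, in electronic energy, above the separated molecules. That same functional with a further basis set provides a 25.3 kcal/mol barrier at M06-2X/def2-TZVP//B3LYP-D3(BJ)/def2-SVP in the gas phase, in electronic energy, above the separated molecules. The remaining single point gives a 26.1 kcal/mol barrier at ωB97X-D/def2-TZVP//B3LYP-D3(BJ)/def2-SVP in the gas phase, in electronic energy, above the separated molecules.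

Now the reaction energies, taken in the same sequence. The geometry's own level gives a reaction energy of -1.3 kcal/mol at B3LYP-D3(BJ)/def2-SVP in the gas phase, in electronic energy, between the separate, relaxed molecules of the two sides. The opening single point yields a reaction energy of 0.3 kcal/mol at B3LYP/6-31G(d)//B3LYP-D3(BJ)/def2-SVP in the gas phase, in electronic energy, between the separate, relaxed molecules of the two sides. Its companion with the same functional provides a reaction energy of -0.8 kcal/mol at B3LYP/def2-SVP//B3LYP-D3(BJ)/def2-SVP in the gas phase, in electronic energy, between the separate, relaxed molecules of the two sides. Next comes a reaction energy of -2.7 kcal/mol at M06-2X/6-31G(d)//B3LYP-D3(BJ)/def2-SVP in the gas phase, in electronic energy, between the separate, relaxed molecules of the two sides. The sequence continues with a reaction energy of -4.0 kcal/mol at M06-2X/def2-TZVP//B3LYP-D3(BJ)/def2-SVP in the gas phase, in electronic energy, between the separate, relaxed molecules of the two sides. It closes with a reaction energy of -2.9 kcal/mol at ωB97X-D/def2-TZVP//B3LYP-D3(BJ)/def2-SVP in the gas phase, in electronic energy, between the separate, relaxed molecules of the two sides.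

How far does each barrier stand from the value at the geometry's own level? Opening the comparison, with B3LYP-D3(BJ)/def2-SVP as the reference, B3LYP/6-31G(d)//B3LYP-D3(BJ)/def2-SVP gives a barrier, counted from the separated molecules, that is 9.5 kcal/mol higher, in electronic energy in the gas phase. Turning to the correction inside the reference, at B3LYP-D3(BJ)/def2-SVP, in electronic energy, the D3(BJ) dispersion term lowers the barrier, counted from the separated molecules, by 5.9 kcal/mol. For the next functional in the sequence, with B3LYP-D3(BJ)/def2-SVP as the reference, M06-2X/6-31G(d)//B3LYP-D3(BJ)/def2-SVP gives a barrier, counted from the separated molecules, that is 5.8 kcal/mol higher, in electronic energy in the gas phase. With its second basis set, with B3LYP-D3(BJ)/def2-SVP as the reference, M06-2X/def2-TZVP//B3LYP-D3(BJ)/def2-SVP gives a barrier, counted from the separated molecules, that is 7.1 kcal/mol higher, in electronic energy in the gas phase. And for the remaining single point, with B3LYP-D3(BJ)/def2-SVP as the reference, ωB97X-D/def2-TZVP//B3LYP-D3(BJ)/def2-SVP gives a barrier, counted from the separated molecules, that is 7.9 kcal/mol higher, in electronic energy in the gas phase.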